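The reaction `[CH3:4][OH:8].c1ccc(/[N:5]=[CH:6]/c2ccco2)cc1>>[CH2:4]=[O:8].c1ccc([NH:5][CH2:6]c2ccco2)cc1` requires H4-C6 and H8-N5 to be made and H4-C4 and O8-H8 to be broken. The step drawn here, read from left to right, is an uncatalysed transfer of two hydrogens from an alcohol to an imine. The alcohol is methanol, `[CH3:4][OH:8]`. Its carbon C4 carries three hydrogens, one of them the named H4, and a single bond to O8, and O8 carries H8. The other two hydrogens on C4 stand on no list of changing bonds. The imine, `[CH:6](=[N:5]\c1ccccc1)/c1ccco1`, has a double bond between C6 and N5. C6 bears one hydrogen and a furan ring, attached through the ring carbon next to the ring oxygen. N5 bears a phenyl ring and no hydrogen. The furan ring has five atoms, four carbons and one oxygen, and the phenyl ring has six carbons. None of the bonds that change lies in either ring. Both hydrogens pass between the two molecules: H4 goes from carbon to carbon, from C4 to C6, and H8 goes from oxygen to nitrogen, from O8 to N5. H4-C4 breaks and H4-C6 forms. O8-H8 breaks and H8-N5 forms. C4-O8 rises to a double bond, and C6-N5 drops to a single bond. No atom carries a formal charge on either side of the reaction. The products are formaldehyde, `[CH2:4]=[O:8]`, in which C4 bears two hydrogens and a double bond to O8, and the secondary amine `c1ccc([NH:5][CH2:6]c2ccco2)cc1`, in which C6 now bears two hydrogens and N5 bears one hydrogen beside the phenyl ring. Electronic energies in the gas phase, barriers from the separated molecules; both levels on geometries from B3LYP-D3(BJ)/def2-SVP. -0.9 kcal/mol: by so much this step's barrier moves from M06-2X/def2-TZVP, 31.3 kcal/mol, to ωB97M-V/def2-TZVP, 30.4 kcal/mol. The 31 steps of its class computed alike show -0.2 kcal/mol in the median for that change, eight of ten between -0.7 kcal/mol and +0.4 kcal/mol: this step lies under the lower end of that span. Between M06-2X/def2-TZVP and ωB97M-V/def2-TZVP the class's median move is small, -0.2 kcal/mol: on a next step of this class computed alike it is the allowance that counts: 0.6 kcal/mol around the barrier at M06-2X/def2-TZVP with the median added, as in eight of ten or more of these steps. On this step itself 31.3 kcal/mol with the median added gives 31.1 kcal/mol, 0.7 kcal/mol from the 30.4 kcal/mol at ωB97M-V/def2-TZVP: outside that allowance.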